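Which bonds change between the labelled atoms in `[H]/[N:2]=[C:6](\C)CC.[H]/N=[C:5](/C)[NH2:8]>>[H]/N=[C:5](/C)[NH:2][C:6](C)(CC)[NH2:8]`, and what barrier does the step carry? C6-N8 and C5-N2 have to be made and C5-N8 has to be broken, and C6-N2 drops to a single bond in the same step. By its class are meant the steps of two public data sets, computed anew, that share its pattern of bonds formed, broken and changed in order between the same elements. The first reactant, `[H]/[N:2]=[C:6](\C)CC`, is the imine of butanone: N2 carries one hydrogen and stands double-bonded to C6, and C6 bears a methyl group and an ethyl group. The second reactant, `[H]/N=[C:5](/C)[NH2:8]`, is acetamidine: C5 bears a methyl group, a doubly bonded nitrogen with one hydrogen, and the amino nitrogen N8 with two hydrogens. All three drawn species are neutral, and neither reactant contains a ring. Four atoms react, the carbons C5 and C6 and the nitrogens N2 and N8; the doubly bonded nitrogen on C5 and the alkyl groups on both carbons keep their places as drawn. The amino nitrogen N8 changes carbon, from C5 to C6, and N2 stays on C6 while it takes up C5 as a second carbon neighbour. No hydrogen changes its atom in the drawn equation. At the saddle point the reacting atoms form a ring of four atoms, C5, N8, C6 and N2. The product, `[H]/N=[C:5](/C)[NH:2][C:6](C)([NH2:8])CC`, is one open-chain molecule in which N2 links C5 and C6: C5 still has three neighbours, with N2 in the place of N8, and C6 now has four, N2, N8, a methyl group and an ethyl group. Both barriers are electronic energies in the gas phase, counted from the separated molecules, on geometries from B3LYP-D3(BJ)/def2-SVP. From M06-2X/def2-TZVP to ωB97M-V/def2-TZVP this step's barrier goes from 56.1 kcal/mol to 55.6 kcal/mol: by -0.5 kcal/mol. In its class, 106 steps computed alike, the same change comes to -0.8 kcal/mol in the median and to between -1.7 kcal/mol and 0.0 kcal/mol in eight of ten: this step lies inside that span. In eight of ten or more of these steps the class's median, added to the barrier at M06-2X/def2-TZVP, gave the barrier at ωB97M-V/def2-TZVP to within 0.9 kcal/mol: on a next step of the class computed alike allow for that much. This step's own sum, 55.3 kcal/mol, misses its barrier at ωB97M-V/def2-TZVP by 0.3 kcal/mol: within the allowance; taken as it is, the barrier at M06-2X/def2-TZVP misses that at ωB97M-V/def2-TZVP by 0.5 kcal/mol; this step is itself among the 106 steps counted.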